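Here is the step as drawn: `C[CH:8]=[C:5]=O.CC(Cl)=[C:1]=[O:6]>>C/C(Cl)=[C:1]1\[C@@H:8](C)[C:5](=O)[O:6]1`. What sits on the reacting atoms? In the left-hand molecule, C8 carries a methyl group and a hydrogen and is double-bonded to C5, and C5 has its own double bond to an oxygen that bears no label. In the other molecule, C1 is double-bonded to O6. On its far side C1 has a double bond to a carbon that carries a methyl group and a chlorine.

As drawn, from left to right, this step is a [2+2] cycloaddition of two ketenes to a 4-alkylidene beta-lactone (the diketene type).

Now pair the labels up. C8-C1 forms and C5-O6 forms, so a four-membered ring closes from C1, C8, C5 and O6. C8-C5 drops to a single bond, and C1-O6 drops to a single bond. What stays untouched? C8 keeps its methyl group and its hydrogen, the unlabelled oxygen stays on C5 as a carbonyl oxygen, and the carbon with the chlorine stays outside the ring, double-bonded to C1.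

The saddle point of this step and the minima on both sides were optimised at B3LYP-D3(BJ)/def2-SVP, and every other level here is a single point on those geometries. So two questions are open for you. How high is the barrier, and how far does that number differ from level to level?

Barriers are counted from the separated molecules; unless something else is named they are given in electronic energy, in the gas phase, at B3LYP-D3(BJ)/def2-SVP.

What does going to another level do to the barrier? Take the levels one at a time. Set against B3LYP-D3(BJ)/def2-SVP, B3LYP/6-31G(d)//B3LYP-D3(BJ)/def2-SVP raises the barrier, counted from the separated molecules, by 3.6 kcal/mol, both in electronic energy in the gas phase. And the next one? Set against B3LYP-D3(BJ)/def2-SVP, B3LYP-D3(BJ)/6-31G(d)//B3LYP-D3(BJ)/def2-SVP lowers the barrier, counted from the separated molecules, by 2.1 kcal/mol, both in electronic energy in the gas phase. The next two levels differ from each other in the basis set alone. Set against B3LYP-D3(BJ)/def2-SVP, M06-2X/6-31G(d)//B3LYP-D3(BJ)/def2-SVP moves the barrier, counted from the separated molecules, by 0.3 kcal/mol, which counts as about the same, both in electronic energy in the gas phase. And its partner? Set against B3LYP-D3(BJ)/def2-SVP, M06-2X/6-311+G(d,p)//B3LYP-D3(BJ)/def2-SVP raises the barrier, counted from the separated molecules, by 1.9 kcal/mol, both in electronic energy in the gas phase. One level remains. Set against B3LYP-D3(BJ)/def2-SVP, ωB97M-V/def2-TZVP//B3LYP-D3(BJ)/def2-SVP raises the barrier, counted from the separated molecules, by 2.1 kcal/mol, both in electronic energy in the gas phase.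

And the barriers themselves, in the same order? The calculation arrives at a barrier of 12.0 kcal/mol in electronic energy above the separated molecules at B3LYP-D3(BJ)/def2-SVP in the gas phase. Beside it stands a barrier of 15.6 kcal/mol in electronic energy above the separated molecules at B3LYP/6-31G(d)//B3LYP-D3(BJ)/def2-SVP in the gas phase. Next comes a barrier of 9.9 kcal/mol in electronic energy above the separated molecules at B3LYP-D3(BJ)/6-31G(d)//B3LYP-D3(BJ)/def2-SVP in the gas phase. Then you have a barrier of 12.3 kcal/mol in electronic energy above the separated molecules at M06-2X/6-31G(d)//B3LYP-D3(BJ)/def2-SVP in the gas phase. After that comes a barrier of 13.9 kcal/mol in electronic energy above the separated molecules at M06-2X/6-311+G(d,p)//B3LYP-D3(BJ)/def2-SVP in the gas phase. The series closes with a barrier of 14.1 kcal/mol in electronic energy above the separated molecules at ωB97M-V/def2-TZVP//B3LYP-D3(BJ)/def2-SVP in the gas phase.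

What about the product against the two starting molecules? Take the same order once again. The calculation comes to a -36.9 kcal/mol reaction energy in electronic energy between the separate, relaxed molecules of the two sides at B3LYP-D3(BJ)/def2-SVP in the gas phase. Beside it stand a -34.2 kcal/mol reaction energy in electronic energy between the separate, relaxed molecules of the two sides at B3LYP/6-31G(d)//B3LYP-D3(BJ)/def2-SVP in the gas phase and a -38.7 kcal/mol reaction energy in electronic energy between the separate, relaxed molecules of the two sides at B3LYP-D3(BJ)/6-31G(d)//B3LYP-D3(BJ)/def2-SVP in the gas phase. Then come a -42.8 kcal/mol reaction energy in electronic energy between the separate, relaxed molecules of the two sides at M06-2X/6-31G(d)//B3LYP-D3(BJ)/def2-SVP in the gas phase and a -36.6 kcal/mol reaction energy in electronic energy between the separate, relaxed molecules of the two sides at M06-2X/6-311+G(d,p)//B3LYP-D3(BJ)/def2-SVP in the gas phase. The series closes with a -37.9 kcal/mol reaction energy in electronic energy between the separate, relaxed molecules of the two sides at ωB97M-V/def2-TZVP//B3LYP-D3(BJ)/def2-SVP in the gas phase.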